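Bonds to track across `C[N:4](C)[C@@:2]1(COc2ccccc2)[N:1]=[N:9]1>>C[N:4](C)[C:2]COc1ccccc1.[N:1]#[N:9]`: C2-N1 and C2-N9 have to break, and no bond to a new partner forms anywhere in the step. As drawn, from left to right, this step is a loss of dinitrogen from a diazirine to a carbene.

Note to self, start with the reactant, `C[N:4](C)[C@@:2]1(COc2ccccc2)[N:1]=[N:9]1`. The molecule holds a three-membered ring. Its members are C2, N1 and N9. N1 and N9 are joined to each other by a double bond as drawn, and each of them is joined to C2 by a single bond. Neither N1 nor N9 carries a substituent or a hydrogen: each has just its ring neighbours.

Now the groups. Counting round C2 gives four neighbours: N1, N9, N4 and a methylene carbon. N4 carries two methyl groups, so C2 bears a dimethylamino group directly. The methylene carbon has two hydrogens and is joined to an oxygen, and that oxygen carries a phenyl ring. So the other substituent on C2 is a phenoxymethyl group, with its oxygen two bonds away from C2.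

Then the products. In `C[N:4](C)[C:2]COc1ccccc1`, C2 has two neighbours, N4 and the methylene carbon, and the phenoxymethyl and dimethylamino groups are both still in place on it. The other product, `[N:1]#[N:9]`, is N1 and N9 alone, leaving as one small molecule. The N1-N9 link is drawn double in the reactant and triple in that product. N4-C2 is drawn as a single bond on both sides of the arrow. The two methyl groups, the oxygen and the phenyl ring stand outside the list of bonds that change.

So the whole event, as drawn, is centred on one carbon: C2 goes from four neighbours to two, the two bonds that break both end at C2, and the three-membered ring is gone from both products.

Energies are electronic, at B3LYP-D3(BJ)/def2-SVP in the gas phase, counted from the minimum at the reactant end of the path; how far a bond has come means the share made of its change in Wiberg bond order between the path's two ends. This step's barrier is 15.1 kcal/mol and its reaction energy -21.3 kcal/mol. At the saddle point C2-N1 measures 1.67 Å (bond order 0.72) and C2-N9 measures 1.95 Å (bond order 0.52). There the two breaking bonds have come 33% of their way on the mean; in its class, 54 steps computed alike, the median is 37% and eight of ten lie between 31% and 42%: this step lies inside that span. Cut in two at their median reaction energy, +2.2 kcal/mol, these steps part so: the half with the lower reaction energies has its saddle points at a median of 35%, the other half at 41%: in this class the bonds have come less far at the saddle points of the steps with the lower reaction energies; this step is of the half with the lower reaction energies. Three classes computed alike, in the order of their median reaction energies, each with that median and with the median of how far the bonds have come at its saddle points: a retro-Diels-Alder loss of dinitrogen from the bicyclic adduct of an azine and an alkene, 214 steps: -35.3 kcal/mol, 39%; a six-electron ring closure of a dienylketene to a cyclohexa-2,4-dienone, 118 steps: -28.6 kcal/mol, 27%; this step's class, 54 steps: +2.2 kcal/mol, 37%. On a next step of this step's class allow for 6 points to either side of the class's median: eight of ten or more of its steps lie within that; less far the lower that next step's reaction energy. At the more reliable ωB97M-V/def2-TZVP the median reaction energy for this step's class would be about -3 kcal/mol in place of +2.2 kcal/mol, so over half of the steps counted for it are downhill, not uphill.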